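`C[CH2:3][OH:6].C/[N:9]=[CH:8]/c1cccnc1>>C[CH:3]=[O:6].C[NH:9][CH2:8]c1cccnc1`

`C[CH2:3][OH:6].COC(OC)/[CH:8]=[N:9]/C>>C[CH:3]=[O:6].COC(OC)[CH2:8][NH:9]C`

Read from left to right, both reactions drawn here are of one class: each is an uncatalysed transfer of two hydrogens from an alcohol to an imine.

Both reactions share the same alcohol, ethanol, and the same reacting unit in the imine: a carbon-nitrogen double bond between C8 and N9, with a methyl group on N9 and one hydrogen on C8. In each reaction, H3 passes from C3 of ethanol to C8 of the imine, so H3-C3 breaks and H3-C8 forms. H6 passes from O6 to N9, so O6-H6 breaks and H6-N9 forms. As drawn, C3-O6 rises to a double bond and C8-N9 drops to a single bond.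

The one group that is changed sits directly on C8, an atom that gains a bond to the former H3. In the 3-pyridyl member, C8 carries a pyridine ring, and one ring carbon separates the point of attachment from the ring nitrogen. In the dimethoxymethyl member, C8 carries a saturated carbon bearing one hydrogen and two methoxy groups.

Both reactions give acetaldehyde. The second product of each is a secondary amine, in which N9 bears the former H6, its methyl group and C8, while C8 holds the former H3, its original hydrogen and the changed group.

Every barrier below is computed at B3LYP-D3(BJ)/def2-SVP in the gas phase; both members' barriers are counted from the separated molecules; both kinds of energy are computed on one set of geometries, optimised at B3LYP-D3(BJ)/def2-SVP, with the harmonic frequencies from there; a gap is called only where it is larger than 1.0 kcal/mol; for the free energies every molecule counts as an ideal gas at 1 atm and 298.15 K; from two separated molecules a barrier in free energy also counts the free motion that is lost when the two move as one at the saddle point, which the electronic energy leaves out.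

In electronic energy, the 3-pyridyl member has a barrier of 19.9 kcal/mol and the dimethoxymethyl member one of 18.6 kcal/mol: the two lie 1.3 kcal/mol apart, and the dimethoxymethyl member has the lower barrier.

In free energy the calculation gives 29.9 kcal/mol for the 3-pyridyl member and 28.8 kcal/mol for the dimethoxymethyl member; between the two lies a gap of 1.1 kcal/mol, the dimethoxymethyl member being the lower.

Between electronic energy and free energy the two barriers move by +10.0 kcal/mol (the 3-pyridyl member) and +10.2 kcal/mol (the dimethoxymethyl member); the dimethoxymethyl member's barrier less the 3-pyridyl member's makes a gap of -1.3 kcal/mol before the change and of -1.1 kcal/mol after, a move of 0.2 kcal/mol.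

Across 192 counted pairs of 189 reactions in this class, the same change of the kind of energy moves a barrier by 10.4 kcal/mol in the median and a pair's gap by 0.4 kcal/mol, sizes without sign; eight of ten gaps move by 1.0 kcal/mol or less; where the gap is called in electronic energy, in 103 pairs, the order holds in free energy in 88, turns in none and is too close to call in 15; this pair is among those counted.

When a further pair of the class is taken up, the gap in free energy is estimated as the gap in electronic energy, plus or minus 1.0 kcal/mol in eight cases of ten; the barriers themselves move at least twice as far: 10.4 kcal/mol in the median against 0.4 kcal/mol; the 1.0 kcal/mol comes from the spread of the gaps' moves and says nothing of the error of the harmonic treatment.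

Worked on this pair: a move of 0.2 kcal/mol, within the allowance of 1.0 kcal/mol; the dimethoxymethyl member has the lower barrier in electronic energy and in free energy alike: the order holds.

How often such an estimate holds was counted on some computed cases of the class; for further cases it may hold less often.

Outside that comparison, on the same geometries, the more reliable ωB97M-V/def2-TZVP gives electronic barriers of 30.0 kcal/mol for the 3-pyridyl member and 29.6 kcal/mol for the dimethoxymethyl member.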